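Read the groups off the reacting atoms in `COC(=O)C[N+:5](=[CH2:8])[O-:1].COC[N:4]=[CH2:2]>>COC[N:4]1[O:1][N:5](CC(=O)OC)[CH2:8][CH2:2]1`. N5 bears the positive charge and carries O1, which bears the negative charge, the methylene end C8, and a methylene that leads on to the ester group. N4 carries the methoxymethyl group and is double-bonded to the methylene end C2. C8 and C2 hold only hydrogens beside their bonds to nitrogen.

Which bonds must change? C8-C2 forms, and O1-N4 forms. C8-N5 drops to a single bond, and so does C2-N4. The product `COCN1CCN(CC(=O)OC)O1` holds a five-membered ring.

The step drawn here, read from left to right, is a 1,3-dipolar cycloaddition of a nitrone to an imine. This way round is one of two ways in which these two partners could add; calculation alone does not settle which way such partners take in an experiment.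

How high is the saddle point on this path, whose shape is exo? Here the level is ωB97M-V/def2-TZVP//B3LYP-D3(BJ)/def2-SVP in the gas phase, energies are told in electronic energy and a barrier is measured from the separated molecules, save where something else is named. The calculation finds a barrier that comes to 18.8 kcal/mol above the separated molecules, in electronic energy at ωB97M-V/def2-TZVP//B3LYP-D3(BJ)/def2-SVP in the gas phase.

Is that the only place to begin the count? The two partners also form a complex, and this minimum is a second starting point. Counting from it, the same saddle point stands at a barrier that comes to 24.0 kcal/mol above the complex of the two partners, in electronic energy at ωB97M-V/def2-TZVP//B3LYP-D3(BJ)/def2-SVP in the gas phase.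

How far apart do the two zeros lie at the level that made the geometries? Counted from the complex of the two partners the barrier in electronic energy at B3LYP-D3(BJ)/def2-SVP in the gas phase is 9.0 kcal/mol higher than counted from the separated molecules. Keep basis-set superposition in mind: with a double-zeta basis, partners that sit close use each other's basis functions, so the complex and the saddle point both come out a few kcal/mol too low relative to the separated molecules.

What becomes of the count when the structures stay and the energy method changes? Side by side, keeping the structures of the saddle point and of the minima on both sides as B3LYP-D3(BJ)/def2-SVP gave them, the barrier in electronic energy above the separated molecules in the gas phase is 11.9 kcal/mol at B3LYP-D3(BJ)/def2-SVP, 16.8 kcal/mol at B3LYP/6-31G(d), 13.8 kcal/mol at M06-2X/6-31G(d), 14.6 kcal/mol at PBE0-D3(BJ)/def2-TZVP and 18.8 kcal/mol at ωB97M-V/def2-TZVP.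

How large is each shift against the geometry's own level? Going from B3LYP-D3(BJ)/def2-SVP to B3LYP/6-31G(d)//B3LYP-D3(BJ)/def2-SVP, in electronic energy in the gas phase, raises the barrier, counted from the separated molecules, by 4.9 kcal/mol. Next, going from B3LYP-D3(BJ)/def2-SVP to M06-2X/6-31G(d)//B3LYP-D3(BJ)/def2-SVP, in electronic energy in the gas phase, raises the barrier, counted from the separated molecules, by 1.9 kcal/mol. In the third comparison, going from B3LYP-D3(BJ)/def2-SVP to PBE0-D3(BJ)/def2-TZVP//B3LYP-D3(BJ)/def2-SVP, in electronic energy in the gas phase, raises the barrier, counted from the separated molecules, by 2.7 kcal/mol.

What does a surrounding continuum do to the count? At B3LYP-D3(BJ)/def2-SVP, in electronic energy, a conductor-like polarizable continuum model of acetonitrile in place of the gas phase raises the barrier, counted from the separated molecules, by 3.2 kcal/mol. With the second model, at B3LYP-D3(BJ)/def2-SVP, in electronic energy, the SMD (solvation model based on density) continuum model of acetonitrile in place of the gas phase raises the barrier, counted from the separated molecules, by 2.0 kcal/mol. With the third, at B3LYP-D3(BJ)/def2-SVP, in electronic energy, a conductor-like polarizable continuum model of toluene in place of the gas phase raises the barrier, counted from the separated molecules, by 1.7 kcal/mol.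

Where does the step lead, once the ring has closed? This step has a reaction energy of -0.2 kcal/mol between the minima at the two ends of the path, in electronic energy at ωB97M-V/def2-TZVP//B3LYP-D3(BJ)/def2-SVP in the gas phase. The calculation also gives a reaction energy of 5.7 kcal/mol between the minima at the two ends of the path, in electronic energy at B3LYP-D3(BJ)/def2-SVP in the gas phase.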